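`c1ccc([N-:9][N+:7]#[CH:2])cc1.OC[C:6]#[CH:8]`

The ring in which the bonds change holds C2, N7, N9, C8 and C6 at the saddle point, and the reaction as drawn shows where each atom comes from: `c1ccc([N-:9][N+:7]#[CH:2])cc1.OC[C:6]#[CH:8]>>OC[c:6]1[cH:2][n:7][n:9](-c2ccccc2)[cH:8]1`.

What do the two molecules bring? In `c1ccc([N-:9][N+:7]#[CH:2])cc1`, N9 carries the phenyl group and a formal negative charge, N7 carries a formal positive charge, and a triple bond joins N7 to C2, which bears one hydrogen. In `OC[C:6]#[CH:8]`, a triple bond joins C6 to C8; C6 carries the hydroxymethyl group and C8 bears one hydrogen.

As drawn, from left to right, this step is a 1,3-dipolar cycloaddition of a nitrile imine to an alkyne.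

Which new bonds does the product demand? Two bonds form, C2-C6 and N9-C8, and with them the ring of the product closes. The phenyl group stays on N9 and the hydroxymethyl group stays on C6.

Where was the saddle point found? It and the minima on both sides were optimised at B3LYP-D3(BJ)/def2-SVP in the gas phase. Every other level in this text is a single point on those geometries. Two questions stay open: how far does the barrier differ between levels, and how high is it at each? From here on, unless the sentence names something else, read every energy as electronic energy at B3LYP-D3(BJ)/def2-SVP in the gas phase and every barrier as measured from the separated molecules.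

Take the basis set first: what is the shift at B3LYP-D3(BJ)/def2-TZVP, on the same geometries? With B3LYP-D3(BJ)/def2-SVP as the reference, B3LYP-D3(BJ)/def2-TZVP//B3LYP-D3(BJ)/def2-SVP gives a barrier, counted from the separated molecules, that is 1.9 kcal/mol higher, in electronic energy in the gas phase.

How high is the saddle point at each of the three levels, with PBE0-D3(BJ)/def2-TZVP as the third? On the geometries optimised at B3LYP-D3(BJ)/def2-SVP, the saddle point's and those of the minima on both sides, the barrier in electronic energy above the separated molecules in the gas phase comes to 4.6 kcal/mol at B3LYP-D3(BJ)/def2-SVP, 6.5 kcal/mol at B3LYP-D3(BJ)/def2-TZVP and 5.6 kcal/mol at PBE0-D3(BJ)/def2-TZVP.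

One question remains: how far apart in energy do the two sides of the reaction lie? For the level of the geometry, the calculation arrives at a reaction energy that comes to -109.1 kcal/mol between the separate, relaxed molecules of the two sides, in electronic energy at B3LYP-D3(BJ)/def2-SVP in the gas phase.

Next comes a reaction energy that comes to -100.7 kcal/mol between the separate, relaxed molecules of the two sides, in electronic energy at B3LYP-D3(BJ)/def2-TZVP//B3LYP-D3(BJ)/def2-SVP in the gas phase.

The third of the series is a reaction energy that comes to -113.0 kcal/mol between the separate, relaxed molecules of the two sides, in electronic energy at PBE0-D3(BJ)/def2-TZVP//B3LYP-D3(BJ)/def2-SVP in the gas phase.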